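Which bonds break, and which change their order, in the step `CS[C@H]1[C@H](C)[C@@:7]2(C)[N:3]=[CH:6][C@@H:8]1[N:1]=[N:4]2>>CS[C@H]1[C@H](C)[C:7](C)=[N:3][CH:6]=[CH:8]1.[N:1]#[N:4]`? C7 carries a methyl group and is bonded to N4, N3 and a ring carbon that bears a second methyl group. C8 carries one hydrogen and is bonded to N1, C6 and a ring carbon that bears the methylthio group, and C6 also carries one hydrogen. As drawn, from left to right, this step is a retro-Diels-Alder loss of dinitrogen from the bicyclic adduct of an azine and an alkene. The reactant `CS[C@@H]1[C@@H:8]2[CH:6]=[N:3][C@@:7](C)([N:4]=[N:1]2)[C@H]1C` has C7 and C8 as its bridgeheads, linked by three bridges of two atoms each: N4 and N1, joined by a double bond; N3 and C6, joined by a double bond; and the two ring carbons with the methyl and methylthio groups. Two bonds break: C7-N4 and N1-C8. N1 and N4 leave as `[N:1]#[N:4]`, whose triple bond N4-N1 is a double bond in the reactant. The organic product `CS[C@@H]1[CH:8]=[CH:6][N:3]=[C:7](C)[C@H]1C` is one six-membered ring holding one nitrogen. C7-N3 rises to a double bond and C8-C6 rises to a double bond, both between atoms already joined by a single bond in the reactant, while C6-N3 drops to a single bond. The two levels differ in how the energy is computed, not in the structures: the geometries are those of B3LYP-D3(BJ)/def2-SVP; a reaction energy is the difference between the separate, relaxed molecules of the two sides; the energies are electronic, in the gas phase. From B3LYP-D3(BJ)/def2-SVP to ωB97M-V/def2-TZVP this step's reaction energy goes from -32.7 kcal/mol to -35.2 kcal/mol; the shift is -2.5 kcal/mol. For this class (538 counted steps), the shift has a median of -3.1 kcal/mol, eight of ten from -3.6 kcal/mol to -2.4 kcal/mol; this step, one of those counted, lies inside that span. With a further step of this class in hand, the estimate of the reaction energy at ωB97M-V/def2-TZVP is the value at B3LYP-D3(BJ)/def2-SVP less 3.1 kcal/mol; 0.7 kcal/mol is the margin, that span's farthest reach from its median; it is the shift's spread that the margin measures: how near either level comes to the true value is another matter. For this step the rule yields -32.7 kcal/mol less 3.1 kcal/mol, that is -35.8 kcal/mol; the calculation at ωB97M-V/def2-TZVP has -35.2 kcal/mol; the two values lie 0.6 kcal/mol apart, inside the margin.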